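In `CC[C:6](=[O:3])/[C:2](C(F)F)=[C:5](/C)[O:4][SiH:9](C)C>>CC/[C:6]([O:3][SiH:9](C)C)=[C:2](\C(F)F)[C:5](C)=[O:4]` one bond has to be made, O3-Si9, and one has to be broken, O4-Si9. As drawn, from left to right, this step is a 1,5-shift of a silyl group between the two oxygens of a silyl enol ether of a 1,3-dicarbonyl compound.

The reactant `CC[C:6](=[O:3])/[C:2](=[C:5](/C)[O:4][SiH:9](C)C)C(F)F` carries the silicon on O4. Si9 bears one hydrogen and two methyl groups. O3 is the oxygen of a ketone carbonyl at C6, and C6 also bears an ethyl group and is joined to C2. C2 carries a difluoromethyl group and is double-bonded to C5, which carries a methyl group and O4. The two oxygens are linked by the chain O3, C6, C2, C5, O4, with Si9 at its O4 end. As drawn, the double bond between C2 and C5 places C6 and O4 cis to each other, and the methyl group on C5 trans to C6.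

Four bonds of this chain change their order as the silicon passes from O4 to O3. C6-C2 rises to a double bond and C2-C5 drops to a single bond. C5-O4 rises to a double bond and O3-C6 drops to a single bond. The two ends of the chain differ, with an ethyl group at C6 and a methyl group at C5, so reactant and product are two distinct isomers.

The product `CC/[C:6]([O:3][SiH:9](C)C)=[C:2](/[C:5](C)=[O:4])C(F)F` has the dimethylsilyl group on O3, and its ketone carbonyl is now at C5. As drawn, O3 and C5 stand cis across the new double bond.

Barriers from the reactant at its lowest located minimum, in electronic energy, in the gas phase, on geometries optimised at B3LYP-D3(BJ)/def2-SVP. +2.2 kcal/mol: by so much this step's barrier moves from B3LYP-D3(BJ)/def2-SVP, 5.7 kcal/mol, to B3LYP-D3(BJ)/def2-TZVP, 7.9 kcal/mol. Of its class 49 steps are computed alike: for them that move has a median of +0.8 kcal/mol, and eight of ten lie between +0.2 kcal/mol and +1.5 kcal/mol: this step lies over the upper end of that span. In eight of ten or more of these steps the class's median, added to the barrier at B3LYP-D3(BJ)/def2-SVP, gave the barrier at B3LYP-D3(BJ)/def2-TZVP to within 0.7 kcal/mol: on a next step of the class computed alike allow for that much. This step's own sum, 6.5 kcal/mol, misses its barrier at B3LYP-D3(BJ)/def2-TZVP by 1.4 kcal/mol: more than the allowance.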